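`[c:9]1([c:10]([C:4](F)([F:7])F)ncn[cH:6]1)-[c:3]1[n:2]c2c(cc(F)c(c2)F)[n:1]1C1[CH2:8]C1`

This compound is built from a benzimidazole and a pyrimidine, joined by a single bond from C3 of the imidazole ring to C9 of the pyrimidine: `[c:9]1([c:10]([C:4](F)([F:7])F)ncn[cH:6]1)-[c:3]1[n:2]c2c(cc(F)c(c2)F)[n:1]1C1[CH2:8]C1`. The benzene part of the benzimidazole carries fluorine on neighbouring carbons, and N1 carries a cyclopropane ring. Energies and structures are those of OrbMol v2, a neural network potential. Every bond in the drawing stays in place along the path, and the start and the end differ in how the rings face each other.

The moving part is C9-C3, where C3 lies between N1 and N2, and C9 lies between C6 and C10. What happens here is the passage of two joined aromatic rings through a common plane. Next to the axis, C6 bears a hydrogen, C10 bears a trifluoromethyl group, N2 is bare and N1 bears a branched alkyl carbon. Going through the plane brings C10 past N2 and C6 past N1. When you follow the labels, note that F7 is one of the fluorines on C4, and H8 sits on a cyclopropane carbon a bond beyond the carbon attached to N1.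

The drawing leaves several things open. How far do the rings come into line at the top of the path, and how do they sit at either end? Which contacts tighten on the N2 side and on the N1 side? Do the joining bond and the angle at C9 give way? Does the trifluoromethyl group stay still as it goes by? What does the passage cost, and where does it finish?

Take the shape first. The twist of one ring against the other reads 10° in the transition structure, against about 60° at the start and about 85° at the end. The dihedral angle C10-C9-C3-N1 measures 168° at the saddle point. At the saddle point, where C10 meets N2, F7···N2 is down to 2.68 Å. At the saddle point, where C6 meets N1, H6···H8 is down to 2.30 Å. C9-C3 comes to 1.48 Å at the saddle point, against 1.47 Å at the start and 1.48 Å at the end. At the saddle point the angle C10-C9-C3 comes to 124°; it is 124° at the start and 125° at the end. The group joined through C10-C4 turns as well. The potential stands in for ωB97M-V/def2-TZVPD.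

Now turn to the energies along the same path. The zero is the starting form, with gas-phase electronic energy, unless noted. The passage takes a climb of 9.3 kcal/mol in electronic energy to the saddle point, with 10.6 kcal/mol as the free energy of activation at 298 K (Grimme's treatment of low modes). The path was followed from a single starting conformer. The end lies at 0.5 kcal/mol in electronic energy against the start, which counts as level. In free energy at 298 K, end minus start is 0.2 kcal/mol. Only this passage was computed, not the one that brings C10 past N1.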